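The reaction `[NH:2]=[CH2:9].C=C(C)[CH:5]([OH:7])[C:3](=C)C>>C=C(C)[CH:5]=[O:7].C=[C:3](C)[CH2:9][NH2:2]` needs two new bonds, C9-C3 and N2-H7, and it has to give up two old ones, C3-C5 and H7-O7. Look at the alcohol: C5 carries the oxygen O7 and two alkene carbons, each with a methylene end and a methyl group, and C3 is one of those two carbons. C3 leaves C5 and ends up on C9, the carbon of `[CH2:9]=[NH:2]`, while H7 goes from O7 to N2. C3 keeps its double bond to the methylene end on both sides of the arrow. C5-O7 rises to a double bond, and that gives an aldehyde with four carbons. C9-N2 drops to a single bond, and that gives an amine. Two molecules go in and two come out, with the skeleton of the alcohol cut in two.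

At the saddle point the reacting atoms form a ring of six atoms: H7, O7, C5, C3, C9 and N2. The saddle point and the minima on both sides were optimised at B3LYP-D3(BJ)/def2-SVP in the gas phase, and every other level here is a single point on those structures.

A chemist planning this swap has three plain questions. How high is the climb? How much energy separates the two sides of the arrow? And how far do those two answers depend on the level used?

Barriers are counted from the separated molecules; unless something else is named they are given in electronic energy, in the gas phase, at B3LYP-D3(BJ)/def2-SVP. On that footing, the calculation gives a barrier of 35.7 kcal/mol in electronic energy above the separated molecules at B3LYP-D3(BJ)/def2-SVP in the gas phase. For the two sides of the arrow it finds a reaction energy in electronic energy between the separate, relaxed molecules of the two sides at B3LYP-D3(BJ)/def2-SVP in the gas phase that comes to -15.4 kcal/mol.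

Now the same structures go to a second level. The climb comes out as a barrier of 46.8 kcal/mol in electronic energy above the separated molecules at M06-2X/def2-TZVP//B3LYP-D3(BJ)/def2-SVP in the gas phase. The two sides of the arrow stand at a reaction energy in electronic energy between the separate, relaxed molecules of the two sides at M06-2X/def2-TZVP//B3LYP-D3(BJ)/def2-SVP in the gas phase that comes to -12.3 kcal/mol. Going from B3LYP-D3(BJ)/def2-SVP to M06-2X/def2-TZVP//B3LYP-D3(BJ)/def2-SVP, in electronic energy in the gas phase, raises the barrier, counted from the separated molecules, by 11.1 kcal/mol.

The same two questions go to a third level. This single point has a barrier of 48.5 kcal/mol in electronic energy above the separated molecules at ωB97M-V/def2-TZVP//B3LYP-D3(BJ)/def2-SVP in the gas phase. For the two sides of the arrow there is a reaction energy in electronic energy between the separate, relaxed molecules of the two sides at ωB97M-V/def2-TZVP//B3LYP-D3(BJ)/def2-SVP in the gas phase that comes to -12.6 kcal/mol. Going from B3LYP-D3(BJ)/def2-SVP to ωB97M-V/def2-TZVP//B3LYP-D3(BJ)/def2-SVP, in electronic energy in the gas phase, raises the barrier, counted from the separated molecules, by 12.8 kcal/mol.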